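Let us start at the board with the drawing: `CCC[C:3]([CH:6]=[CH2:8])=[CH2:4].C[C:1]#[C:7]C#N>>CCC[C:3]1=[CH:6][CH2:8][C:7](C#N)=[C:1](C)[CH2:4]1`. C3 carries a propyl chain, and C4 and C6 sit next to it. C4 and C8 are both methylene ends, with C8 joined to C6. In the second molecule, C7 carries the cyano group, C1 carries a methyl group, and a triple bond joins them. Reading across, C8-C7 forms and C4-C1 forms. C6-C3 rises to a double bond, C8-C6 drops to a single bond, and C3-C4 drops to a single bond. C7-C1, triple on the left, is double on the right. The product holds a six-membered ring.

The step drawn here, read from left to right, is a Diels-Alder reaction with an alkyne as the dienophile.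

The forecaster reasoned that the propyl group on C3 would raise the reactivity of the diene slightly. It reasoned that the cyano group on C7 would make the alkyne a reasonable partner, and that the methyl group on C1 would partly offset this. The alkyne should need more distortion than a matching alkene, so the forecaster expected a barrier above that of an activated alkene and below that of an unactivated alkyne. The forecaster expected an exothermic step because two pi bonds would become two sigma bonds. It reasoned that turning an alkyne into a ring alkene would add to this.

How high is the climb? To put a number on it, energies are given in electronic energy at ωB97M-V/def2-TZVP//B3LYP-D3(BJ)/def2-SVP in the gas phase and a barrier is counted from the separated molecules, unless something else is named. The calculation gives a 21.9 kcal/mol barrier in electronic energy above the separated molecules at ωB97M-V/def2-TZVP//B3LYP-D3(BJ)/def2-SVP in the gas phase. The blind forecast of 22.0 kcal/mol for the barrier in electronic energy above the separated molecules at ωB97M-V/def2-TZVP//B3LYP-D3(BJ)/def2-SVP in the gas phase came out 0.1 kcal/mol too high, which counts as a hit.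

Now we change the kind of energy, one step at a time. Next on the board is a 23.0 kcal/mol barrier in electronic energy with zero-point energy above the separated molecules at ωB97M-V/def2-TZVP//B3LYP-D3(BJ)/def2-SVP in the gas phase. Below it we write a 22.5 kcal/mol barrier in enthalpy above the separated molecules at ωB97M-V/def2-TZVP//B3LYP-D3(BJ)/def2-SVP in the gas phase. Moving on to free energy, we reach a 34.6 kcal/mol barrier in free energy (harmonic, 1 atm) above the separated molecules at ωB97M-V/def2-TZVP//B3LYP-D3(BJ)/def2-SVP in the gas phase. With the other standard state we find a 32.7 kcal/mol barrier in free energy (harmonic, 1 M) above the separated molecules at ωB97M-V/def2-TZVP//B3LYP-D3(BJ)/def2-SVP in the gas phase.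

The treatment of low modes after Grimme gives each vibration an entropy between that of a harmonic oscillator and that of a free rotor, closer to the rotor the softer the vibration, and it keeps zero-point energy and enthalpy harmonic. With that treatment we have a 33.4 kcal/mol barrier in free energy (low modes after Grimme, 1 M) above the separated molecules at ωB97M-V/def2-TZVP//B3LYP-D3(BJ)/def2-SVP in the gas phase.

Let us hold the geometries and change the level of theory. Keeping the structures of the saddle point and of the minima on both sides as B3LYP-D3(BJ)/def2-SVP gave them, the barrier in electronic energy above the separated molecules in the gas phase is 16.3 kcal/mol at B3LYP-D3(BJ)/def2-SVP, 23.5 kcal/mol at B3LYP/6-31G(d), 20.8 kcal/mol at M06-2X/6-311+G(d,p), 14.9 kcal/mol at PBE0-D3(BJ)/def2-SVP and 21.9 kcal/mol at ωB97M-V/def2-TZVP.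

Last come the continuum solvents. We begin with this one: going from the gas phase to the SMD (solvation model based on density) continuum model of acetonitrile at B3LYP-D3(BJ)/def2-SVP, in electronic energy, moves the barrier, counted from the separated molecules, by 0.7 kcal/mol: the two values count as about the same. Turning to the other solvent, going from the gas phase to the SMD (solvation model based on density) continuum model of toluene at B3LYP-D3(BJ)/def2-SVP, in electronic energy, moves the barrier, counted from the separated molecules, by 0.3 kcal/mol: the two values count as about the same.

That leaves the question of where the step leads. We write a -63.4 kcal/mol reaction energy in electronic energy between the minima at the two ends of the path at ωB97M-V/def2-TZVP//B3LYP-D3(BJ)/def2-SVP in the gas phase. We also note a -65.8 kcal/mol reaction energy in electronic energy between the separate, relaxed molecules of the two sides at ωB97M-V/def2-TZVP//B3LYP-D3(BJ)/def2-SVP in the gas phase. The blind forecast of -52.0 kcal/mol for the reaction energy in electronic energy between the separate, relaxed molecules of the two sides at ωB97M-V/def2-TZVP//B3LYP-D3(BJ)/def2-SVP in the gas phase came out 13.8 kcal/mol too high.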